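Student: How does this open cation turn into a ring, and what does the calculation say about that step?

Tutor: Let us begin with the drawing: `CC(C)(C)[C+]([CH:3]=[CH2:6])/[CH:5]=[CH:2]/F>>CC(C)(C)C1=[CH:5][C@@H:2](F)[CH2:6][CH+:3]1`. On the left, the positively charged central carbon carries three groups: a tert-butyl group, a vinyl arm in which C3 is double-bonded to C6, and a second arm in which C5 is double-bonded to C2. C6 is a methylene end. C2 carries the fluorine and one hydrogen, so the fluorine sits directly on a reacting atom. The tert-butyl group stays on the central carbon, between C3 and C5.

Now the right side. The product holds a five-membered ring. C6-C2 forms, and the drawing shows no bond that breaks outright. C6-C3 drops to a single bond, and C5-C2 drops to a single bond. A new double bond joins C5 to the carbon bearing the tert-butyl group, and the positive charge is now drawn on C3.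

As drawn, from left to right, this step is a 4 pi electrocyclic ring closure of a pentadienyl cation.

That leaves several open questions. How long is the new bond at the transition state? How far have the bonds moved there? What charges do the two ends of the new bond carry? How high is the barrier, and where does the step end?

Take the length of the new bond. The optimised structure has C6-C2 at 2.11 Å at the transition state, beside C6-C2 at 1.55 Å at the product end of the path.

Next come the bond orders and charges. Bond orders are Wiberg bond orders in the IAO basis and charges are IAO charges, at B3LYP-D3(BJ)/def2-SVP. C6-C2 has covered 39% of the way to its product bond order at the transition state, with a bond order of 0.41 for C6-C2. The two bonds drawn double in the open cation stand at a bond order of 1.45 for C6-C3 and a bond order of 1.31 for C5-C2.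

What do the two ends of the new bond bring to it? The calculation has C6 with a charge of -0.16 e at the reactant end of the path, beside C2 with a charge of 0.30 e. The same two atoms then show C6 with a charge of -0.20 e at the transition state and C2 with a charge of 0.26 e.

Where between reactant and product does this structure lie? This is an early transition state, and along the path the bonds change in one stage.

That brings us to the energies, and energies are given in electronic energy at ωB97M-V/def2-TZVP//B3LYP-D3(BJ)/def2-SVP in the gas phase, unless something else is named, and a barrier is counted from the minimum at the reactant end of the path. For the climb, the calculation gives an 8.3 kcal/mol barrier in electronic energy above the minimum at the reactant end of the path at ωB97M-V/def2-TZVP//B3LYP-D3(BJ)/def2-SVP in the gas phase. The step closes with a reaction energy in electronic energy between the minima at the two ends of the path at ωB97M-V/def2-TZVP//B3LYP-D3(BJ)/def2-SVP in the gas phase that comes to -8.7 kcal/mol.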